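`COC[C:9](=[CH2:5])[CH2:4][O:3][C:6](SC)=[S:7]`

We start at the board with a ring of six atoms, S7, C6, O3, C4, C9 and C5, and we write out the step that holds them: `COC[C:9](=[CH2:5])[CH2:4][O:3][C:6](SC)=[S:7]>>COC[C:9]([CH2:5][S:7][C:6](SC)=[O:3])=[CH2:4]`. Let us walk around it. On the left, O3 is bonded to C4, C6 carries S7 by a double bond, and C9 carries C5 by a double bond. C9 also bears a methoxymethyl group, and C6 bears a sulfur with a methyl group on it. C5 and S7 are the two open ends of the ring, still unbonded on the left.

Now we read the right-hand side. S7-C5 is a new bond and O3-C4 is lost. C6-O3 rises to a double bond and S7-C6 drops to a single bond. C4-C9 rises to a double bond and C9-C5 drops to a single bond.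

The step drawn here, read from left to right, is a concerted [3,3] rearrangement of an O-allylic thiono compound to the S-allylic thiolo compound. At the saddle point, the calculation has the six atoms in a boat.

So what is open? How high is that saddle point? From where do we count it? How far does the number move on other levels with the same geometries, and how far in a surrounding medium?

Before any energy goes on the board, we fix a convention: energies are given in electronic energy at ωB97M-V/def2-TZVP//B3LYP-D3(BJ)/def2-SVP in the gas phase, unless something else is named, and a barrier is counted from the reactant at its lowest located minimum. On that footing, the calculation finds a barrier in electronic energy above the reactant at its lowest located minimum at ωB97M-V/def2-TZVP//B3LYP-D3(BJ)/def2-SVP in the gas phase that comes to 31.3 kcal/mol.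

Next we look at the zero. The minimum at the reactant end of the path is a starting point of its own. The count from there comes out as a barrier in electronic energy above the minimum at the reactant end of the path at ωB97M-V/def2-TZVP//B3LYP-D3(BJ)/def2-SVP in the gas phase that comes to 31.9 kcal/mol.

Now we hold the structures still and change the method. With the saddle point and the minima on both sides kept as optimised at B3LYP-D3(BJ)/def2-SVP, the barrier in electronic energy above the reactant at its lowest located minimum in the gas phase comes to 26.7 kcal/mol at B3LYP-D3(BJ)/def2-SVP, 24.4 kcal/mol at B3LYP-D3(BJ)/def2-TZVP, 33.2 kcal/mol at M06-2X/6-31G(d), 32.5 kcal/mol at M06-2X/def2-TZVP and 31.3 kcal/mol at ωB97M-V/def2-TZVP.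

We write the shifts beside these entries, line by line. Set against B3LYP-D3(BJ)/def2-SVP, B3LYP-D3(BJ)/def2-TZVP//B3LYP-D3(BJ)/def2-SVP lowers the barrier, counted from the reactant at its lowest located minimum, by 2.3 kcal/mol, both in electronic energy in the gas phase. On the next line, set against B3LYP-D3(BJ)/def2-SVP, M06-2X/6-31G(d)//B3LYP-D3(BJ)/def2-SVP raises the barrier, counted from the reactant at its lowest located minimum, by 6.5 kcal/mol, both in electronic energy in the gas phase. Beneath that, set against B3LYP-D3(BJ)/def2-SVP, M06-2X/def2-TZVP//B3LYP-D3(BJ)/def2-SVP raises the barrier, counted from the reactant at its lowest located minimum, by 5.8 kcal/mol, both in electronic energy in the gas phase.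

Then we surround the molecule with a continuum, and we take the polar medium to begin with. Going from the gas phase to a conductor-like polarizable continuum model of acetonitrile at B3LYP-D3(BJ)/def2-SVP, in electronic energy, lowers the barrier, counted from the reactant at its lowest located minimum, by 1.7 kcal/mol. With the second model of that medium, going from the gas phase to the SMD (solvation model based on density) continuum model of acetonitrile at B3LYP-D3(BJ)/def2-SVP, in electronic energy, lowers the barrier, counted from the reactant at its lowest located minimum, by 1.6 kcal/mol.

We turn to the other medium on our board. Going from the gas phase to a conductor-like polarizable continuum model of toluene at B3LYP-D3(BJ)/def2-SVP, in electronic energy, moves the barrier, counted from the reactant at its lowest located minimum, by 1.0 kcal/mol, which counts as about the same. Its second model brings us to this line: going from the gas phase to the SMD (solvation model based on density) continuum model of toluene at B3LYP-D3(BJ)/def2-SVP, in electronic energy, moves the barrier, counted from the reactant at its lowest located minimum, by 0.9 kcal/mol, which counts as about the same.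

Where does the step lead?

The step has a reaction energy in electronic energy between the minima at the two ends of the path at ωB97M-V/def2-TZVP//B3LYP-D3(BJ)/def2-SVP in the gas phase that comes to -11.0 kcal/mol.

It also has a reaction energy in electronic energy between the minima at the two ends of the path at B3LYP-D3(BJ)/def2-SVP in the gas phase that comes to -9.6 kcal/mol.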